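`COC[N+:3]([BH-:8](C)C)=[CH2:9]>>COC[N:3]([B:8](C)C)[CH3:9]`

`C[BH-:8](C)[N+:3](c1cccc(Cl)c1)=[CH2:9]>>C[B:8](C)[N:3](c1cccc(Cl)c1)[CH3:9]`

One class holds both reactions shown: taken from left to right as drawn, either one is a hydride shift from boron to carbon in the Lewis adduct of a borane and an imine.

The one change between the two structures is the group on N3: the methoxymethyl member carries a methoxymethyl group there, the 3-chlorophenyl member a 3-chlorophenyl ring. On the left-hand side of each reaction stands a single molecule in which N3 is bonded to B8 and doubly bonded to the methylene carbon C9. B8 holds H8 and two methyl groups, and the drawing puts a formal plus charge on N3 and a formal minus charge on B8. On the right-hand side stands a single neutral molecule, with a three-coordinate boron at B8 and a methyl group on N3 made from C9 and H8.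

In both members H8-C9 forms and B8-H8 breaks, while C9-N3 drops to a single bond.

On both sides the varied group sits directly on N3, an atom whose bond to C9 changes, and next to B8 and C9. In the methoxymethyl member a methylene carbon joins N3, and the ether oxygen stands further off, beyond that carbon. In the 3-chlorophenyl member a ring carbon joins N3, and the chlorine stands further off, on the ring position meta to that carbon.

The four reaction energies are computed at B3LYP-D3(BJ)/def2-SVP for the gas phase; neither kind of energy has structures of its own: structures and harmonic frequencies are those of B3LYP-D3(BJ)/def2-SVP; reaction energies are ranked with their signs, the more negative being the lower, and not ranked at 1.0 kcal/mol or less apart; right-hand side less left-hand side, taken between the reactant and the product, each at its lowest located minimum: that is either member's reaction energy; in the zero-point-corrected energy each molecule's electronic energy is raised by the zero-point energy of its harmonic vibrations.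

For the reaction energy in electronic energy the calculation returns -36.9 kcal/mol for the methoxymethyl member and -37.9 kcal/mol for the 3-chlorophenyl member; the two differ by 1.0 kcal/mol: too close to call.

The methoxymethyl member's reaction energy in the zero-point-corrected energy amounts to -35.5 kcal/mol, the 3-chlorophenyl member's to -36.9 kcal/mol: a difference of 1.4 kcal/mol, and the 3-chlorophenyl member lies lower.

On paper, the 3-chlorophenyl member's reaction forwards and the methoxymethyl member's backwards add up to an exchange, whose energy is the 3-chlorophenyl member's reaction energy less the methoxymethyl member's.

The step from electronic energy to the zero-point-corrected energy changes the reaction energy of the methoxymethyl member by +1.4 kcal/mol and that of the 3-chlorophenyl member by +1.0 kcal/mol; the difference was -1.0 kcal/mol and becomes -1.4 kcal/mol: a change of 0.4 kcal/mol.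

In this class, where 115 pairs of 80 reactions are counted, this change of the kind of energy shifts a reaction energy by 2.0 kcal/mol and the difference within a pair by 0.3 kcal/mol, median sizes; in eight pairs out of ten the difference changes by at most 0.4 kcal/mol; a lower member can be named in electronic energy in 79 pairs: in the zero-point-corrected energy the same member is lower in 74, the other in none, and the call is too close in 5; this pair was itself counted.

For a pair of the class that was not counted, the difference in the zero-point-corrected energy can be put equal to the one in electronic energy, a rule that is off by 0.4 kcal/mol or less eight times out of ten; the lower member stays the lower in 74 of 79 pairs that can be ranked; single reaction energies are shifted at least twice as much, 2.0 kcal/mol against 0.3 kcal/mol in the median; the accuracy of the harmonic treatment is not what these counts test.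

Held against that rule, this pair's difference changes by 0.4 kcal/mol, within the rule's 0.4 kcal/mol; no ranking can be given in electronic energy; in the zero-point-corrected energy the 3-chlorophenyl member is the lower.

How often such an estimate holds was counted on some computed cases of the class; for further cases it may hold less often.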